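Cycloaddition notes, groups on the reacting atoms to start with: `Fc1ccc([C:1]#[N+:3][O-:9])cc1.C[C:5](C)=[CH2:4]>>C[C:5]1(C)[C:1](c2ccc(F)cc2)=[N:3][O:9][CH2:4]1`. C1 carries an aryl ring, a phenyl with a fluorine para to the point of attachment. C1 is triple-bonded to N3 as drawn, N3 bears the formal plus charge, and O9, at the other end of the three-atom chain, bears the formal minus charge. C1 has no hydrogen. The other partner is a plain alkene of four carbons: C5 carries two methyl groups, C4 is a methylene end with two hydrogens, and neither carbon carries a heteroatom.

Now what has to happen. The product has a five-membered ring, with C1, N3, O9, C4 and C5 in that order around it. Two bonds form: C1-C5 joins the aryl-bearing carbon to the carbon with the two methyl groups, and O9-C4 joins the oxygen to the methylene end. The drawing fixes the orientation: C5 stands next to C1, and C4 stands between C5 and O9. In the product C5 is bonded to C1, C4 and two methyl carbons, and it has no hydrogen. C4 keeps both hydrogens and takes O9 as a new neighbour. No hydrogen moves anywhere in the step, and the product holds every atom of both partners. The drawn charges are gone from the product: N3 and O9 are neutral there. The bond O9-N3 is drawn single on both sides. The aryl ring stays on C1 and the methyl groups stay on C5. At the saddle point the reacting atoms form a ring of five atoms.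

Energies are electronic, at B3LYP-D3(BJ)/def2-SVP; the barrier is counted from the complex of the two partners; each number in a solvent rests on single points at the gas-phase geometries and is set against the gas phase; 0.5 kcal/mol or less counts as about the same. The calculation gives this step a barrier of 20.3 kcal/mol in the gas phase. With the conductor-like model, acetonitrile leaves the barrier unchanged to the tenth of a kcal/mol; toluene lowers it by 0.1 kcal/mol: both count as about the same as in the gas phase. With SMD, acetonitrile raises the barrier by 0.2 kcal/mol; toluene raises it by 0.5 kcal/mol: both count as about the same as in the gas phase. The two continuum models part most for toluene: SMD gives a barrier 0.6 kcal/mol higher than the conductor-like model. The charges are IAO charges. The labelled atoms are C1, the carbon bearing the aryl ring, N3 and O9 of the chain, C5, the carbon with the two methyl groups, and C4, the methylene end; at them C1-C5 and O9-C4 form, C1-N3 drops to a double bond and C5-C4 drops to a single bond. Signs aside, the labelled atoms bear 0.30 e less charge at the transition state than at the reactant end of the path. In every 100 steps computed alike whose labelled atoms bear over 0.10 e less charge, signs aside, at the transition state, acetonitrile in the conductor-like model lowers the barrier in 31, raises it in 33 and leaves it about the same in 36: this step belongs to the 36 with about the same barrier; in SMD acetonitrile leaves this step's barrier about the same.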